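`C=C[N:4]=[N+:3]=[N-:2].CCC(=O)[C:6](C)=[CH2:1]>>C=C[N:4]1[N:3]=[N:2][CH2:1][C@@:6]1(C)C(=O)CC`

`C=C[N:4]=[N+:3]=[N-:2].C[C:6](C(=O)C(F)(F)F)=[CH2:1]>>C=C[N:4]1[N:3]=[N:2][CH2:1][C@:6]1(C)C(=O)C(F)(F)F`

The pair shown is made of two reactions of a single class: from left to right as drawn, a 1,3-dipolar cycloaddition of an azide to an alkene each time.

The single change between the two structures is the group on C6: a propanoyl group in the propanoyl member, a trifluoroacetyl group in the trifluoroacetyl member. In both, the carbonyl carbon of that group is bonded to C6; the ethyl group of the propanoyl member and the trifluoromethyl group of the trifluoroacetyl member stand on that carbonyl carbon, one atom further off from C6. On the left-hand side of each reaction stand two molecules: an azide with the chain N4, N3, N2 and a vinyl group on N4, and an alkene whose double bond C6-C1 joins a methylene end, C1, to C6, which also bears a methyl group. On the right-hand side stands one molecule, with a five-membered ring of N4, N3, N2, C1 and C6. Two bonds are new there, N4-C6 and N2-C1. C6-C1 drops to a single bond, and N4-N3 drops to a single bond; no bond is gone outright. The formal charges on N3 and N2 are absent from the right-hand side. The changed group therefore sits directly on an atom whose bonds change: on the left on a carbon of the double bond, on the right on the ring carbon bonded to N4.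

Which member has the lower, that is the more negative, reaction energy is said only for differences above 1.0 kcal/mol; the four numbers rest on the structures optimised at B3LYP-D3(BJ)/def2-SVP, on which the harmonic frequencies are computed at the same level; one definition serves both members: right-hand side less left-hand side, taken between the separate, relaxed molecules of the two sides; the level B3LYP-D3(BJ)/def2-SVP and the gas phase are common to the four reaction energies; in the free energies the temperature is 298.15 K and each molecule is an ideal gas at 1 atm; where two molecules become one, the free motion of two is traded for vibration in one, and the entropy so lost puts the reaction energy in free energy above the electronic one.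

The propanoyl member's reaction energy in electronic energy amounts to -28.5 kcal/mol, the trifluoroacetyl member's to -25.1 kcal/mol, so that the propanoyl member lies 3.4 kcal/mol lower.

The propanoyl member has a reaction energy of -11.0 kcal/mol in free energy, the trifluoroacetyl member one of -7.6 kcal/mol: a difference of 3.4 kcal/mol, and the propanoyl member lies lower.

The difference, the trifluoroacetyl member's reaction energy less the propanoyl member's, is what a formal exchange would cost or give: the trifluoroacetyl member's reaction forwards together with the propanoyl member's backwards.

As the kind of energy changes, the propanoyl member's reaction energy shifts by +17.5 kcal/mol, the trifluoroacetyl member's by +17.5 kcal/mol: the difference stays at +3.4 kcal/mol, the same to the tenth.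

For 490 pairs from 505 reactions of the class, one reaction energy shifts by 17.6 kcal/mol and a pair's difference by 0.4 kcal/mol (median sizes); in eight pairs out of ten the difference changes by 0.7 kcal/mol at most; for the 350 pairs that can be ranked in electronic energy, the ranking in free energy is the same in 320, reversed in 1 and too close to call in 29; this pair is part of that count.

Looking ahead to the next pair of this class, no correction is applied: the difference in electronic energy is taken over in free energy, and eight times out of ten that misses by 0.7 kcal/mol or less; the ranking is kept in 320 of 350 ranked pairs; single reaction energies are shifted at least twice as much, 17.6 kcal/mol against 0.4 kcal/mol in the median; what is measured is the change of the kind of energy, not the error of the harmonic treatment.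

In this pair the difference is the same to the tenth at both settings, within the rule's 0.7 kcal/mol; the propanoyl member stays the lower member, in electronic energy and in free energy.

How often such an estimate holds was counted on some computed cases of the class; for further cases it may hold less often.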